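The bonds to be made and broken in `COC(=O)[C:4]1=[C:1](F)[CH2:5][S:2](=O)(=O)[CH2:3]1>>COC(=O)[C:4]([C:1](F)=[CH2:5])=[CH2:3].O=[S:2]=O` are C5-S2 and C3-S2 on the breaking side, and C5-C1 and C4-C3 on the making side, where each rises to a double bond. The step drawn here, read from left to right, is a cheletropic loss of sulfur dioxide from a 3-sulfolene to a diene.

What does the reactant hold? The molecule `COC(=O)[C:4]1=[C:1](F)[CH2:5][S:2](=O)(=O)[CH2:3]1` is a five-membered ring of C4, C1, C5, S2 and C3. S2 is the sulfur of a sulfonyl group: it carries two oxygens, each doubly bonded to it, and its two bonds to carbon go to C5 and C3. C5 is bonded to C1, and C3 to C4. C1 and C4 share the one carbon-carbon double bond of the ring.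

What sits on the reacting atoms? C1 bears a fluorine atom. C4 bears an ester group, a methyl ester joined through its carbonyl carbon. C5 and C3 are methylene carbons and bear two hydrogens each. Each end of the ring double bond thus has one substituent, and each carbon bonded to S2 has none.

What stands on the right of the arrow? Two molecules do. S2 departs with its two oxygens as sulfur dioxide, `O=S=O`. The four carbons C5, C1, C4 and C3 remain as an open chain in `C=C(F)C(=C)C(=O)OC`, the diene of this step.

Which changes carry the one structure into the other? C5-S2 and C3-S2 break in the same step. C5-C1 rises to a double bond, and so does C4-C3. C1-C4 drops to a single bond. The fluorine atom remains on C1 and the ester group on C4, and these two carbons are now the inner atoms of the chain, with C5 and C3 as its methylene ends.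

Counted from the minimum at the reactant end of the path, the energies are electronic, at B3LYP-D3(BJ)/def2-SVP in the gas phase; how far a bond has come is measured by the share made of its change in Wiberg bond order from end to end of the path. This step's barrier is 20.6 kcal/mol and its reaction energy +2.7 kcal/mol. At the saddle point C5-S2 measures 2.32 Å (bond order 0.34) and C3-S2 measures 2.35 Å (bond order 0.33). On the mean the two breaking bonds have come 57% of their way at the saddle point; the 408 steps of its class computed alike show a median of 54%, eight of ten between 50% and 58%: this step lies at the upper edge of that span, within a point of its end. Halved at the median of their reaction energies, +1.1 kcal/mol, these steps show a median of 54% at the saddle points of the half with the lower reaction energies and of 55% in the other half: within a point of each other: in this class the two halves do not part; this step is of the half with the higher reaction energies. Beside two other classes computed alike, from the most downhill on, each with its median reaction energy and the median of how far the bonds have come at its saddle points: 46 steps of the kind a 1,3-dipolar cycloaddition of a nitrile ylide to an alkyne: -91.5 kcal/mol, 16%; 195 steps of the kind a rearrangement of an isocyanide to a nitrile: -19.3 kcal/mol, 61%; this step's own class, 408 steps: +1.1 kcal/mol, 54%. On a next step of this step's class allow for 4 points to either side of the class's median: eight of ten or more of its steps lie within that. Oxidised sulfur needs a larger basis than def2-SVP. On the same geometries the more reliable ωB97M-V/def2-TZVP gives this step a barrier of 34.6 kcal/mol and a reaction energy of +14.1 kcal/mol. At ωB97M-V/def2-TZVP the median reaction energy for this step's class would be about +14 kcal/mol in place of +1.1 kcal/mol.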